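Which bonds change in the step `C=[C:7](C)/[C:3](N)=[C:2](/N)[C:4](C)=O>>C=[C:7](C)[C:4](C)=O.N[C:2]#[C:3]N`, and what barrier does the calculation give for it?

As drawn, the reactant `C=[C:7](C)/[C:3](N)=[C:2](/N)[C:4](C)=O` is an open chain built around the C2-C3 double bond, and that bond carries four groups. C2 bears an amino group and an acetyl group, attached through the carbonyl carbon C4, which also bears a methyl group and the carbonyl oxygen. C3 bears an amino group and an isopropenyl group, attached through C7, which also bears a methyl group and a methylene end joined to it by a double bond. C4 and C7 each sit next to the C2-C3 pair, one on either side, and each holds a carbon-carbon bond to that pair.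

A class means here the same pattern of bonds that form, break or change their order, between the same elements; its members are steps of two public data sets, computed anew.

Four bonds change among these four carbons. C2-C4 breaks, and the acetyl group is lost from C2. C3-C7 breaks, and the isopropenyl group is lost from C3. C4-C7 forms, and C2-C3 rises to a triple bond. The carbon-oxygen double bond at C4 and the methylene double bond at C7 are drawn alike on both sides of the reaction, and each amino group keeps its carbon. Two molecules result: `C=[C:7](C)[C:4](C)=O` holds the new C4-C7 single bond, between a carbonyl carbon and an alkene carbon, and `N[C:2]#[C:3]N` holds the new triple bond, with C2 and C3 each bearing one amino group. At the saddle point the reacting atoms form a ring of four atoms, running C2, C3, C7, C4.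

On geometries from B3LYP-D3(BJ)/def2-SVP throughout: electronic energies in the gas phase, with barriers from the minimum at the reactant end of the path. Between M06-2X/def2-TZVP and ωB97M-V/def2-TZVP this step's barrier moves by -0.8 kcal/mol: from 94.9 kcal/mol to 94.1 kcal/mol. That move has a median of -0.1 kcal/mol in its class (64 steps computed alike) and runs from -2.3 kcal/mol to +1.7 kcal/mol in eight of ten: this step lies inside that span. The class's median move, -0.1 kcal/mol, is small: what counts on a next step of this class computed alike is the allowance: the barrier at M06-2X/def2-TZVP with the median added came within 2.2 kcal/mol of the barrier at ωB97M-V/def2-TZVP in eight of ten or more of these steps. This step's own sum, 94.8 kcal/mol, misses its barrier at ωB97M-V/def2-TZVP by 0.7 kcal/mol: within the allowance; with nothing added the two barriers lie 0.8 kcal/mol apart; this step is one of the 64 steps counted.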